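Bonds to make and break in `C[N-:4][N+:6]#[C:2]c1ccc(F)cc1.Cl[C:8]#[CH:3]>>C[n:4]1[n:6][c:2](-c2ccc(F)cc2)[c:8](Cl)[cH:3]1`: C2-C8 and N4-C3 form, and no bond breaks outright. As drawn, from left to right, this step is a 1,3-dipolar cycloaddition of a nitrile imine to an alkyne. C2-N6 and C8-C3 are each drawn as triple bonds on the left, and each stands as a ring bond on the right.

Now the partners, one at a time. The nitrile imine `C[N-:4][N+:6]#[C:2]c1ccc(F)cc1` has a chain of three reacting atoms: N4, N6 and C2. N4 carries a methyl group and the formal negative charge. N6 carries the formal positive charge and is bonded only to N4 and C2. C2 carries a phenyl ring with fluorine para to the point of attachment. The two formal charges cancel, so this molecule is neutral overall. The methyl carbon and the phenyl carbons have no labels, and their bonds are drawn the same on both sides.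

The alkyne `[CH:3]#[C:8]Cl` has just two carbons. C8 carries chlorine and C3 carries the terminal hydrogen. The labels fix the pairing as drawn: the aryl-bearing C2 joins the chlorine-bearing C8, and the methyl-bearing N4 joins the hydrogen-bearing C3.

The product `C[n:4]1[cH:3][c:8](Cl)[c:2](-c2ccc(F)cc2)[n:6]1` is a pyrazole, and the five-membered ring of N4, N6, C2, C8 and C3 is what is new in it. The formal charges are gone from the drawing. Each substituent stays on its atom: methyl on N4, the fluorophenyl group on C2, chlorine on C8, hydrogen on C3, and nothing on N6.

Gas phase, electronic energies, barriers from the separated molecules; the geometries come from B3LYP-D3(BJ)/def2-SVP. +3.7 kcal/mol: by so much this step's barrier moves from B3LYP-D3(BJ)/def2-SVP, 3.5 kcal/mol, to ωB97M-V/def2-TZVP, 7.2 kcal/mol. Over 103 steps of the class, computed alike, that change has a median of +3.5 kcal/mol; its middle eight tenths run from +2.6 kcal/mol to +4.8 kcal/mol: this step lies inside that span. The barrier at B3LYP-D3(BJ)/def2-SVP with the class's median added came within 1.3 kcal/mol of the barrier at ωB97M-V/def2-TZVP in eight of ten or more of these steps: allow for as much on a next step of the class. On this step itself 3.5 kcal/mol with the median added gives 7.0 kcal/mol, 0.2 kcal/mol from the 7.2 kcal/mol at ωB97M-V/def2-TZVP: within that allowance; without the median added the miss is 3.7 kcal/mol; this step is itself among the 103 steps counted.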